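`C[N-:7][N+:2]#[C:1]c1ccc(F)cc1.C[C:4]#[C:8]CO`

Five atoms make up the ring in which the bonds change: C1, N2, N7, C4 and C8. Take nothing about them on trust, and read them off the drawing: `C[N-:7][N+:2]#[C:1]c1ccc(F)cc1.C[C:4]#[C:8]CO>>C[n:7]1[n:2][c:1](-c2ccc(F)cc2)[c:8](CO)[c:4]1C`. As drawn, from left to right, this step is a 1,3-dipolar cycloaddition of a nitrile imine to an alkyne.

On the left, N7 carries a methyl group and a negative formal charge. Its neighbour N2 carries a positive formal charge and is joined by a triple bond to C1, and C1 holds the fluorinated benzene ring. The second molecule has a triple bond between C4 and C8; C4 carries a methyl group, and C8 carries the hydroxymethyl group. On the right, the same five atoms stand in one ring: N2 is bonded to N7, C1 to N2, C8 to C1, and C4 to both C8 and N7. Two bonds form, C1-C8 and N7-C4. The labels deserve a second look: C1 is paired with the carbon that bears the hydroxymethyl group, and N7 with the carbon that bears the methyl group. The fluorinated ring ends up on the ring carbon next to N2, and the two methyl groups end up on neighbouring ring atoms.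

The drawing gives connections alone. Heights and distances belong to the calculation, and its terms need stating: energies are given in electronic energy at B3LYP-D3(BJ)/def2-SVP in the gas phase and a barrier is counted from the complex of the two partners, unless something else is named. As for the wording, by bond order is meant the Wiberg bond order in the IAO basis, by charge the IAO charge.

How far apart do C1 and C8, and N7 and C4, stand at the first point worth checking? Once 2% of the stretch of the path in which the bonds change lies behind, the electronic energy at B3LYP-D3(BJ)/def2-SVP in the gas phase has come to 10.6 kcal/mol above the complex of the two partners; C1-C8 measures 2.63 Å (bond order 0.07), N7-C4 measures 2.62 Å (0.07).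

How high is the saddle point on the way to C1-C8 and N7-C4? The calculation gives a barrier that comes to 13.3 kcal/mol above the complex of the two partners, in electronic energy at B3LYP-D3(BJ)/def2-SVP in the gas phase. Beside it stands a barrier that comes to 14.0 kcal/mol above the complex of the two partners, in electronic energy at ωB97M-V/def2-TZVP//B3LYP-D3(BJ)/def2-SVP in the gas phase.

Where does the saddle point on the way to C1-C8 and N7-C4 lie? The transition state lies at 23% of the stretch of the path in which the bonds change. Does that per cent also say how far the bonds around N2 and N7 have changed? Judged by how far the bond changes have come at the transition state, 16% on average (under 40% early, over 60% late), the transition state is early; the per cent of the stretch says where it lies on the way, which is another measure.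

What do C1-C8 and N7-C4 show at the next point worth checking? Once 51% of the stretch of the path in which the bonds change lies behind, the electronic energy at B3LYP-D3(BJ)/def2-SVP in the gas phase has come to 1.5 kcal/mol below the complex of the two partners; C1-C8 measures 1.97 Å (bond order 0.66), N7-C4 measures 2.03 Å (0.58). From the point at 51% of that stretch the energy has 100.3 kcal/mol yet to fall to the minimum at the product end of the path. The calculation finds a -101.8 kcal/mol reaction energy between the minima at the two ends of the path, in electronic energy at B3LYP-D3(BJ)/def2-SVP in the gas phase.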